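`[H]/[O+]=[C:2](/C)[C:9](=[CH2:3])[N:4]([CH2-:8])[NH2:1]`

The bonds of this step change within a ring of four atoms at the saddle point: N1, C2, C9 and N4. In the reactant `[H]/[O+]=[C:2](/C)[C:9](=[CH2:3])[N:4]([CH2-:8])[NH2:1]` the amino nitrogen N1 is bonded to N4, which also carries the anionic methylene C8 and the vinylic carbon C9. C9 in turn is bonded to C2, the carbon of the protonated carbonyl group, and holds the terminal methylene C3. In the product `C[C:2](O)([C:9](=[CH2:3])[N:4]=[CH2:8])[NH2:1]` the amino group stands on C2, beside the hydroxyl and methyl groups. Two events are thus drawn into one step: C2-N1 forms and N1-N4 breaks. The amino group passes from nitrogen to carbon across the C9 bridge. C8-N4, drawn single in the reactant, rises to a double bond, the C2-O double bond drops to a single bond, and the formal charges on oxygen and on C8 are absent from the product as drawn.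

What the structures leave open is the cost of this migration. How high does the four-membered arrangement lie above the reactant, and how much does that figure move when the same stationary points are evaluated at another level? A convention is needed here: the level is B3LYP-D3(BJ)/def2-SVP in the gas phase and the energies are given in electronic energy, unless something else is named; a barrier is counted from the minimum at the reactant end of the path. The saddle point and the minima on both sides were optimised at that level, and every other level enters as a single point on those geometries.

At the geometry's own level the calculation finds a barrier of 23.9 kcal/mol in electronic energy above the minimum at the reactant end of the path at B3LYP-D3(BJ)/def2-SVP in the gas phase. The accompanying energy change is a reaction energy of -72.4 kcal/mol in electronic energy between the minima at the two ends of the path at B3LYP-D3(BJ)/def2-SVP in the gas phase. Removing the dispersion correction while keeping the rest yields a barrier of 23.8 kcal/mol in electronic energy above the minimum at the reactant end of the path at B3LYP/def2-SVP//B3LYP-D3(BJ)/def2-SVP in the gas phase, along with a reaction energy of -72.2 kcal/mol in electronic energy between the minima at the two ends of the path at B3LYP/def2-SVP//B3LYP-D3(BJ)/def2-SVP in the gas phase. As for the correction itself, at B3LYP-D3(BJ)/def2-SVP, in electronic energy, the D3(BJ) dispersion term moves the barrier, counted from the minimum at the reactant end of the path, by 0.1 kcal/mol, which counts as about the same.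

The remaining level differs in both respects of its name. For the migration it returns a barrier of 21.0 kcal/mol in electronic energy above the minimum at the reactant end of the path at M06-2X/def2-TZVP//B3LYP-D3(BJ)/def2-SVP in the gas phase. The two ends of the path are then separated by a reaction energy of -82.0 kcal/mol in electronic energy between the minima at the two ends of the path at M06-2X/def2-TZVP//B3LYP-D3(BJ)/def2-SVP in the gas phase. Set against the geometry's own level, going from B3LYP-D3(BJ)/def2-SVP to M06-2X/def2-TZVP//B3LYP-D3(BJ)/def2-SVP, in electronic energy in the gas phase, lowers the barrier, counted from the minimum at the reactant end of the path, by 2.9 kcal/mol.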